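Start with the drawing, where the whole step stands: `COC(=O)C[C@:1]1(c2ccccc2)[CH2:6][C:4](=O)[O:8]1>>COC(=O)C[C:1](c1ccccc1)=[CH2:6].O=[C:4]=[O:8]`. As drawn, from left to right, this step is a loss of carbon dioxide from a beta-lactone ([2+2] cycloreversion to an alkene). What sits on the reacting atoms? C1 carries a phenyl group and a methylene that leads on to a methyl ester, and the drawing gives it a stereo mark. Its neighbour C6 is a methylene with two hydrogens, and C4 is a carbonyl carbon. O8 is bonded to both C1 and C4. Now count the ring in the reactant, `COC(=O)C[C@:1]1(c2ccccc2)[CH2:6][C:4](=O)[O:8]1`: four members, C1, C6, C4 and O8. Which bonds must change? Two bonds break, C6-C4 and C1-O8, and these two share no atom. C6-C1 rises to a double bond. O8-C4 rises to a double bond as well. C4 then has two double bonds to oxygen, and it leaves as `O=[C:4]=[O:8]`. The carbonyl oxygen on C4 is the second oxygen of that molecule. And what does the organic product look like? In `[CH2:6]=[C:1](CC(=O)OC)c1ccccc1`, C6 is a terminal methylene, and C1 has three neighbours in the drawing and bears no stereo mark. Barriers are heights above the reactant at its lowest located minimum; every barrier here is an electronic energy at B3LYP-D3(BJ)/def2-SVP; nothing was optimised in a solvent model: the gas-phase geometries are kept, and the energy in such a model is computed on them as they are. This step's barrier stands at 30.8 kcal/mol in the gas phase and at 24.5 kcal/mol in a conductor-like polarizable continuum model of acetonitrile, a shift of -6.3 kcal/mol with the change of medium. Among the steps counted for the class, 172 in all, the shift of the barrier has -4.1 kcal/mol as its median and -6.8 kcal/mol to -0.6 kcal/mol as the span of eight in ten; this step is one of the counted; it lies within that span. As for a further step of this class, take 4.1 kcal/mol off the value in the gas phase, and the result estimates that step's barrier in the conductor-like model of acetonitrile, plus or minus 3.5 kcal/mol, the farthest that the span runs from its median; the margin speaks of the shift alone and leaves open whether the continuum model is right; the margin of this class is larger than half of its median shift (3.5 kcal/mol against 4.1 kcal/mol): in eight of ten counted steps the barrier shifts the same way, by -6.8 kcal/mol at one end and -0.6 kcal/mol at the other. Worked through for this step, 30.8 kcal/mol less 4.1 kcal/mol equals 26.7 kcal/mol; in the conductor-like model of acetonitrile the calculation finds 24.5 kcal/mol, so that 2.2 kcal/mol lies between the two, inside the margin; with nothing taken off the gap would be 6.3 kcal/mol. This step's gas-phase barrier is better taken from ωB97M-V/def2-TZVP, which on the same geometries gives 39.9 kcal/mol.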